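The forecaster thought first of a nitrogen shift joined to a fragmentation. The starting molecule is `C=[CH:1]/[CH:3]=[C:8](/N)[NH:5]C`, a chain in which C8 carries an amino group and the methylamino nitrogen N5, and in which C3 links C8 to the vinyl carbon C1. The products are `C=[CH:1][NH:5]C` and `N[C:8]#[CH:3]`. To get from one side to the other, N5-C1 forms, C3-C1 breaks and N5-C8 breaks. The reacting atoms N5, C8, C3 and C1 make a ring of four atoms at the transition state.

What height would such a passage have? The forecaster reasoned that a neutral four-centre process of this kind should be costly. It thought that polarity could soften the cost. In the forecaster's view the amino group left on C8 could feed electron density into the emerging alkyne and support positive character on C8 as N5 departs. The forecaster judged that N5 should be a fair nucleophile toward C1. It also reasoned that two sigma bonds would be given up for one new sigma bond and one extra pi bond, so the barrier was expected to stay large even after the softening.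

What would the saddle point look like? The forecaster expected the forming and the breaking bond at nitrogen to be of comparable length, both still stretched well beyond ordinary bonds. The forecaster concluded that the transition state would be central.

Now the geometry from the calculation, starting with the new bond at nitrogen. The optimised saddle point has N5-C1 measuring 1.56 Å at the transition state, and the same contact ends as N5-C1 measuring 1.37 Å at the product end of the path. The blind forecast of 1.90 Å for N5-C1 at the transition state was 0.34 Å too long.

The old bond at nitrogen comes next. It starts as N5-C8 measuring 1.38 Å at the reactant end of the path, and the saddle point shows N5-C8 measuring 1.53 Å at the transition state. On this distance, the forecast of 1.95 Å for N5-C8 was 0.42 Å too long.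

The carbon-carbon bond of the ring remains. The path begins with C3-C1 measuring 1.45 Å at the reactant end of the path and reaches C3-C1 measuring 2.00 Å at the transition state.

How far has each bond come? A word on the measures: the bond orders are of Wiberg's kind, in the IAO basis and the charges are IAO charges, at B3LYP-D3(BJ)/def2-SVP. By this count N5-C1 stands at 68% of its change in bond order at the transition state, and C3-C1 stands at 58% of its change in bond order. For the departing nitrogen, N5-C8 stands at 29% of its change in bond order. Accordingly N5-C1 is further along than N5-C8 at the transition state, and C3-C1 is further along than N5-C8 at the transition state. The fourth side of the ring appears as C8-C3 with a bond order of 1.92 at the transition state. Across the set, the three forming and breaking bonds have made 52% of their change in bond order on average, and the analysis assigns a synchronicity of 0.78 at the transition state. As to where the saddle point lies along the path, the blind forecast that the transition state would be central holds: the transition state is central.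

How does the charge on nitrogen look along the way? The reactant carries a charge of -0.34 e on N5 at the reactant end of the path, and the saddle point a charge of -0.11 e on N5 at the transition state.

The last question is the energy. The convention is this: unless something else is named, an energy here is an electronic energy at M06-2X/def2-TZVP on geometries from B3LYP-D3(BJ)/def2-SVP in the gas phase, and a barrier is counted from the minimum at the reactant end of the path. Between its two ends the step has a 42.4 kcal/mol reaction energy in electronic energy between the minima at the two ends of the path at M06-2X/def2-TZVP//B3LYP-D3(BJ)/def2-SVP in the gas phase. On the geometry level itself the climb is a barrier of 99.5 kcal/mol in electronic energy above the minimum at the reactant end of the path at B3LYP-D3(BJ)/def2-SVP in the gas phase. A second functional yields a barrier of 96.1 kcal/mol in electronic energy above the minimum at the reactant end of the path at ωB97M-V/def2-TZVP//B3LYP-D3(BJ)/def2-SVP in the gas phase. The reference value is a barrier of 96.8 kcal/mol in electronic energy above the minimum at the reactant end of the path at M06-2X/def2-TZVP//B3LYP-D3(BJ)/def2-SVP in the gas phase. The blind forecast of 64.0 kcal/mol for the barrier in electronic energy above the minimum at the reactant end of the path at M06-2X/def2-TZVP//B3LYP-D3(BJ)/def2-SVP in the gas phase was 32.8 kcal/mol too low.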